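We stand at the reactant end of the path, before any bond has started to change. The whole step, as drawn, is `CO[C:6]1=[CH:5][CH2:1]N(C)[CH2:4]1>>CO[c:6]1[cH:5][cH:1]n(C)[cH:4]1.[H][H]`.

The step drawn here, read from left to right, is a loss of dihydrogen from a five-membered ring (a 1,4-elimination across the ring).

What is the molecule at this end? It is a five-membered ring of four carbons and one nitrogen, and it holds one carbon-carbon double bond, C5-C6. Going round the ring from the nitrogen, the atoms are C1, C5, C6 and C4, and C4 closes back onto the nitrogen.

What sits on the reacting atoms? C1 and C4 are both methylene carbons, and each is bonded directly to the ring nitrogen, which carries a methyl group. C1 has C5 as its carbon neighbour, and C5 bears one hydrogen. C4 has C6 as its carbon neighbour, and C6 bears a methoxy group. The two ends of the departing pair therefore differ as drawn: the methoxy group stands on the carbon next to C4, and the carbon next to C1 has a plain hydrogen.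

Which atoms leave the ring? One hydrogen leaves each methylene carbon: H1 from C1 and H4 from C4. H1-C1 breaks and C4-H4 breaks, and the new bond H1-H4 forms. These two hydrogens depart as the dihydrogen `[H][H]`. Each of C1 and C4 keeps its other hydrogen.

What becomes of the ring? No ring atom is lost and no bond of the ring breaks. C1-C5 gains double-bond character. C6-C4 gains double-bond character. C5-C6 drops to a single bond. The ring that remains is the pyrrole `CO[c:6]1[cH:5][cH:1]n(C)[cH:4]1`, with the methyl group still on the nitrogen and the methoxy group still on C6.

How high is the climb from this ring to that pair of products, and how far have the bonds come at the saddle point?

Energies are electronic, at B3LYP-D3(BJ)/def2-SVP in the gas phase, counted from the minimum at the reactant end of the path; how far a bond has come means the share made of its change in Wiberg bond order between the path's two ends. The barrier comes to 48.1 kcal/mol, the reaction energy to +9.0 kcal/mol. The saddle point has H1-H4 at 1.10 Å (bond order 0.41), H1-C1 at 1.52 Å (bond order 0.47) and C4-H4 at 1.51 Å (bond order 0.47).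

There the three forming and breaking bonds have come 46% of their way on the mean; in its class, 128 steps computed alike, the median is 47% and eight of ten lie between 45% and 55%: this step lies at the lower edge of that span, within a point of its end. These steps split at their median reaction energy, +10.1 kcal/mol: the less uphill half has its saddle points at a median of 45%, the other half at 48%: in this class the bonds have come less far at the saddle points of the less uphill steps; this step is of the less uphill half. Its class beside two others computed alike, in the order of their median reaction energies; each gives that median and the median of how far the bonds have come at the saddle points: 46 steps of the kind a 1,3-dipolar cycloaddition of a nitrile ylide to an alkyne: -91.5 kcal/mol, 16%; 43 steps of the kind a 4 pi electrocyclic ring closure of a pentadienyl cation: -19.5 kcal/mol, 29%; this step's own class, 128 steps: +10.1 kcal/mol, 47%. Eight of ten or more of the steps of this step's class keep within 8 points of its median; allow for as much on a next step of the class; less far the less uphill that next step is.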